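`O=[S@@:2](c1ncco1)[O:9][CH2:3][CH:5]=[CH2:4]>>O=[S@:2](c1ncco1)([CH2:4][CH:5]=[CH2:3])=[O:9]`

`COc1cccc([S@@:2](=O)[O:9][CH2:3][CH:5]=[CH2:4])c1>>COc1cccc([S@:2](=O)([CH2:4][CH:5]=[CH2:3])=[O:9])c1`

Each of the two reactions drawn here, read from left to right, is a [2,3] rearrangement of an allyl sulfinate to an allyl sulfone.

One group differs between the two structures. In the oxazol-2-yl member it is a five-membered ring holding one oxygen and one nitrogen, attached through the ring carbon that lies between those two atoms. In the 3-methoxyphenyl member it is a benzene ring attached through one ring carbon, with a methoxy group meta to that point of attachment. Each starting molecule has S2 carrying this group, a doubly bonded oxygen and O9. O9 carries a three-carbon chain: C3, then C5, then C4, with a double bond between C5 and C4. In both members C4-S2 forms and C3-O9 breaks. In the same step C4-C5 drops to a single bond, C5-C3 rises to a double bond and O9-S2 rises to a double bond. S2, O9, C3, C5 and C4 make a ring of five atoms at the transition state. The changed group stands directly on S2, the atom that takes the new bond, and none of its own ring atoms is a reacting atom. Each product has S2 carrying that group, two oxygens and the chain through C4, which ends in the C5-C3 double bond.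

Both members' barriers are counted from the reactant at its lowest located minimum; a gap is called only where it is larger than 1.0 kcal/mol; one set of geometries, from B3LYP-D3(BJ)/def2-SVP, serves both kinds of energy, and the harmonic frequencies come from there too; every barrier below is computed at B3LYP-D3(BJ)/def2-SVP in the gas phase; 298.15 K and 1 atm, ideal gas, are the conditions of the free energies.

In electronic energy the calculation gives 38.2 kcal/mol for the oxazol-2-yl member and 33.6 kcal/mol for the 3-methoxyphenyl member, a gap of 4.6 kcal/mol with the 3-methoxyphenyl member as the lower.

The barriers in free energy are 36.7 kcal/mol for the oxazol-2-yl member and 34.4 kcal/mol for the 3-methoxyphenyl member: the 3-methoxyphenyl member has the lower one, by 2.3 kcal/mol.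

The change from electronic energy to free energy moves the oxazol-2-yl member's barrier by -1.5 kcal/mol and the 3-methoxyphenyl member's by +0.8 kcal/mol: the gap (the 3-methoxyphenyl member's barrier less the oxazol-2-yl member's) goes from -4.6 kcal/mol to -2.3 kcal/mol and so moves by 2.3 kcal/mol.

Over 97 counted pairs, made of 65 reactions of this class, 0.5 kcal/mol is the median size of a barrier's move and 0.7 kcal/mol that of a gap's; eight of ten gaps move by 1.4 kcal/mol or less; the order that is called in electronic energy, in 66 pairs, stands in free energy in 44, is turned round in none and is too close to call in 22; the count holds this pair too.

As for a further pair of this class, the gap in free energy is usually found within 1.4 kcal/mol of the gap in electronic energy; a barrier by itself moves by 0.5 kcal/mol in the median, no further than a gap (0.7 kcal/mol); the 1.4 kcal/mol comes from the spread of the gaps' moves and holds nothing of the error of the harmonic treatment.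

For this pair the gap's move is 2.3 kcal/mol: beyond the 1.4 kcal/mol of eight in ten; the 3-methoxyphenyl member has the lower barrier in electronic energy and in free energy alike: the order holds.

How often such an estimate holds was counted on some computed cases of the class; for further cases it may hold less often.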